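The azide `N#CC[N:5]=[N+:4]=[N-:1]` carries a cyanomethyl group on N5, and its free end is N1. The alkyne `[CH:6]#[C:2]CC` has an ethyl group on C2 and only a hydrogen on C6. N5-C2 forms and N1-C6 forms, so a ring of five atoms closes, and in the product `CCc1cnnn1CC#N` the ethyl group stands next to the nitrogen that bears the cyanomethyl group.

How high would one place the climb from the structures alone? The forecaster reasoned that the ethyl group would do little to polarize the triple bond. It thought that the cyanomethyl group would help only a little. The forecaster expected that the linear azide would have to bend considerably before bonding pays off, and that the two neighbouring substituents would add a penalty at the forming bond. The forecaster also expected a large release of energy, since two new sigma bonds would replace pi bonds in a stabilised ring.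

Before any energy the convention has to be fixed: what follows is electronic energy at ωB97M-V/def2-TZVP on geometries from B3LYP-D3(BJ)/def2-SVP in the gas phase wherever nothing else is named, with each barrier counted from the separated molecules. The saddle point then stands at a barrier of 18.8 kcal/mol in electronic energy above the separated molecules at ωB97M-V/def2-TZVP//B3LYP-D3(BJ)/def2-SVP in the gas phase. On the height of the climb: the blind forecast of 27.0 kcal/mol for the barrier in electronic energy above the separated molecules at ωB97M-V/def2-TZVP//B3LYP-D3(BJ)/def2-SVP in the gas phase was 8.2 kcal/mol too high. Across the whole step the calculation finds a -74.2 kcal/mol reaction energy in electronic energy between the separate, relaxed molecules of the two sides at ωB97M-V/def2-TZVP//B3LYP-D3(BJ)/def2-SVP in the gas phase. The blind forecast of -58.0 kcal/mol for the reaction energy in electronic energy between the separate, relaxed molecules of the two sides at ωB97M-V/def2-TZVP//B3LYP-D3(BJ)/def2-SVP in the gas phase was 16.2 kcal/mol too high.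

What does the kind of energy do to this number? With vibrations in their ground state, going from electronic energy to electronic energy with zero-point energy at B3LYP-D3(BJ)/def2-SVP in the gas phase moves the barrier, counted from the separated molecules, by 0.7 kcal/mol, which counts as about the same. The enthalpy of activation is the difference in heat content between the saddle point and its starting point, thermal energy included. For this step, going from electronic energy to enthalpy at B3LYP-D3(BJ)/def2-SVP in the gas phase moves the barrier, counted from the separated molecules, by 0.3 kcal/mol, which counts as about the same. Next comes the free energy, where going from electronic energy to free energy (harmonic, 1 atm) at B3LYP-D3(BJ)/def2-SVP in the gas phase raises the barrier, counted from the separated molecules, by 12.2 kcal/mol. With the low modes treated after Grimme the computed value is a barrier of 31.9 kcal/mol in free energy (low modes after Grimme, 1 atm) above the separated molecules at ωB97M-V/def2-TZVP//B3LYP-D3(BJ)/def2-SVP in the gas phase. Changing the standard state as well leaves a barrier of 30.0 kcal/mol in free energy (low modes after Grimme, 1 M) above the separated molecules at ωB97M-V/def2-TZVP//B3LYP-D3(BJ)/def2-SVP in the gas phase.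

From where is the count taken? The two partners can also start as a complex, and the same saddle point then means a barrier of 22.1 kcal/mol in electronic energy above the complex of the two partners at ωB97M-V/def2-TZVP//B3LYP-D3(BJ)/def2-SVP in the gas phase.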